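`C/[N:3]=[N+:9](\C)[N-:1]C.C1[CH:7]=[CH:2]1>>C[N:3]1[N:9](C)[N:1](C)[C@H:2]2C[C@@H:7]12`

`C/[N:3]=[N+:9](\C)[N-:1]C1CC1.C1[CH:7]=[CH:2]1>>C[N:3]1[N:9](C)[N:1](C2CC2)[C@H:2]2C[C@@H:7]12`

As drawn, from left to right, either reaction is a 1,3-dipolar cycloaddition of an azimine to an alkene.

The one difference between the two drawings is the group on N1: a methyl group in the methyl member, a cyclopropyl group in the cyclopropyl member. The rest of the two drawings is identical. The azimine is a chain of three nitrogens, N3, N9 and N1. N3 carries a methyl group and is double-bonded to N9. N9, the middle atom, carries a methyl group and the formal positive charge, and N1 carries the formal negative charge. The alkene in both members is cyclopropene, a three-membered ring in which C7 and C2 share the double bond and a methylene group closes the ring. Two bonds form, N3-C7 and N1-C2. No bond breaks as drawn, while N3-N9 drops to a single bond and C7-C2 drops to a single bond. The changed group thus sits directly on an atom that gains a bond. Each product is a neutral five-membered ring of N3, N9, N1, C2 and C7, with the three-membered ring of the alkene fused to it along C7-C2.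

No lower barrier is named where the two lie within 1.0 kcal/mol; both media use one set of geometries, optimised in the gas phase; the kind of energy and the level stay the same throughout: electronic energy, at B3LYP-D3(BJ)/def2-SVP; either member's barrier starts from the separated molecules.

The barriers in the gas phase are 8.3 kcal/mol for the methyl member and 5.2 kcal/mol for the cyclopropyl member: the cyclopropyl member has the lower barrier, by 3.1 kcal/mol.

The methyl member comes to a barrier of 10.3 kcal/mol in a conductor-like polarizable continuum model of acetonitrile, the cyclopropyl member to one of 7.6 kcal/mol; the cyclopropyl member's is the lower by 2.7 kcal/mol.

Between the gas phase and the conductor-like model of acetonitrile the two barriers move by +2.0 kcal/mol (the methyl member) and +2.4 kcal/mol (the cyclopropyl member); the gap, the cyclopropyl member's barrier less the methyl member's, goes from -3.1 kcal/mol to -2.7 kcal/mol: a move of 0.4 kcal/mol.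

Among 133 counted pairs that 124 reactions of the class form, the sizes of the moves have these medians: 4.8 kcal/mol for a barrier, 1.0 kcal/mol for a gap; for eight of ten gaps the move is 1.9 kcal/mol or less; the order that is called in the gas phase, in 78 pairs, stands in the conductor-like model of acetonitrile in 51, is turned round in 3 and is too close to call in 24; the class's count takes in this pair too.

As for a further pair of this class, the estimate of the gap in the conductor-like model of acetonitrile is the gap in the gas phase, to within 1.9 kcal/mol in eight cases of ten; against a gap's 1.0 kcal/mol, a barrier's own median move is 4.8 kcal/mol: twice as much or more; none of these numbers says how accurate the continuum model is.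

Here the gap moves by 0.4 kcal/mol, which is within the allowance of 1.9 kcal/mol; the cyclopropyl member has the lower barrier in the gas phase and in the conductor-like model of acetonitrile alike: the order holds.

How often such an estimate holds was counted on some computed cases of the class; for further cases it may hold less often.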